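Two rings to keep apart, drawn with labels. The trifluoromethyl member is `COC(=O)[C:4]1=[C:8](C(F)(F)F)[N:1](C)[C:9](=[O:6])[C:2]1=O` and the cyclopropyl member is `COC(=O)[C:4]1=[C:8](C2CC2)[N:1](C)[C:9](=[O:6])[C:2]1=[O:3]`. Each is a five-membered ring. N1 carries a methyl group, C4 the methyl ester, C2 and C9 each a carbonyl oxygen, and C8 the group that varies.

The step, drawn for the trifluoromethyl member: `COC(=O)[C:4]1=[C:8](C(F)(F)F)[N:1](C)[C:9](=[O:6])[C:2]1=O>>COC(=O)[C:4](/[C:8](C(F)(F)F)=[N:1]/C)=[C:2]=O.[C-:9]#[O+:6]`. N1-C9 and C9-C2 break, and C9 leaves with O6 as carbon monoxide. N1-C8 rises to a double bond, C2-C4 rises to a double bond, C9-O6 rises to a triple bond, and C4-C8 drops to a single bond. C2 ends as the ketene carbon. The varied group sits on C8, an atom that holds neither breaking bond. C8 stands next to N1, one end of N1-C9.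

From the structures, the forecaster reasoned that N1 and C8 would take on iminium-like character in the transition state. It expected positive charge to build on both atoms. The forecaster reasoned that donation of density into that centre should lower the barrier and that withdrawal should raise it. The forecaster expected the cyclopropyl group to stabilise C8 through its bent ring bonds. The forecaster expected the trifluoromethyl group to destabilise the transition state by its inductive pull. The forecaster judged that the product imine would be less favourable with the trifluoromethyl group on its carbon. It concluded that the cyclopropyl member would have the lower barrier, and it guessed a size for the gap.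

For the energies, unless something else is named, an energy here is an electronic energy at ωB97M-V/def2-TZVP on geometries from B3LYP-D3(BJ)/def2-SVP in the gas phase, and a barrier is counted from the reactant at its lowest located minimum. In the calculation, the blind forecast that the cyclopropyl member would have the lower barrier does not hold: the barrier in electronic energy above the reactant at its lowest located minimum at ωB97M-V/def2-TZVP//B3LYP-D3(BJ)/def2-SVP in the gas phase for the trifluoromethyl member, 41.1 kcal/mol, is lower than that for the cyclopropyl member, 43.9 kcal/mol. On the size of the gap, the blind forecast of 3.0 kcal/mol for the gap by which the cyclopropyl member would lie below the other, both barriers taken in electronic energy above the reactant at its lowest located minimum at ωB97M-V/def2-TZVP//B3LYP-D3(BJ)/def2-SVP in the gas phase, came out 5.8 kcal/mol too large. Counted member against member, the barrier in electronic energy above the reactant at its lowest located minimum at ωB97M-V/def2-TZVP//B3LYP-D3(BJ)/def2-SVP in the gas phase of the cyclopropyl member lies 2.8 kcal/mol above that of the trifluoromethyl member. Alongside this, the barrier in electronic energy above the reactant at its lowest located minimum at B3LYP-D3(BJ)/def2-SVP in the gas phase for the trifluoromethyl member, 43.3 kcal/mol, is lower than that for the cyclopropyl member, 46.7 kcal/mol.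

Now the transition states. The varied group sits on C8, and C8 is bonded to N1. The next question is the breaking bond at N1, and then C9-C2. Bond orders are Wiberg bond orders in the IAO basis, at B3LYP-D3(BJ)/def2-SVP. The two members are about the same in the N1-C9 distance and the mean share of their change in bond order that the two breaking bonds have made, all at the transition state.

How evenly do the two breaking bonds change? The synchronicity at the transition state of the cyclopropyl member, 0.99, is larger than that at the transition state of the trifluoromethyl member, 0.93. Along the path, the transition state is late in both members. Where does each member end up? The reaction energy in electronic energy between the separate, relaxed molecules of the two sides at ωB97M-V/def2-TZVP//B3LYP-D3(BJ)/def2-SVP in the gas phase for the trifluoromethyl member, 24.4 kcal/mol, is lower than that for the cyclopropyl member, 30.1 kcal/mol. By this measure and at this level, the forecast that the product imine would be less favourable with the trifluoromethyl group does not hold.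

Now the other breaking bond in the optimised structures: C9-C2 at the transition state of the cyclopropyl member, 2.29 Å, is longer than that bond at the transition state of the trifluoromethyl member, 2.16 Å. Does that distance go along with the barrier in this pair?

In this pair the lower barrier in electronic energy above the reactant at its lowest located minimum at ωB97M-V/def2-TZVP//B3LYP-D3(BJ)/def2-SVP in the gas phase goes with the shorter C9-C2 distance at the transition state.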